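`C[CH:7]1[N:9]2[C:3](=O)[C:4]21C`

The bonds that have to break are C4-C7 and N9-C3, in the reaction `C[CH:7]1[N:9]2[C:3](=O)[C:4]21C>>C/[CH:7]=[N:9]/[C:4](C)=[C:3]=O`. Its class: steps of two public data sets, computed anew, in which bonds between the same elements form, break and change their order in the same pattern. The reactant, `C[CH:7]1[N:9]2[C:3](=O)[C:4]12C`, is a bicyclic molecule of four ring atoms, built from two three-membered rings that share the C4-N9 bond. One ring holds C4, N9 and C7 and is an aziridine. The other holds C4, N9 and C3 and is a lactam, its carbonyl carbon bonded directly to N9. C7 bears a methyl group and one hydrogen, and its ring bonds run to C4 and N9. C3 bears the doubly bonded oxygen, and its ring bonds also run to C4 and N9. C4 bears a methyl group and has three ring bonds, to C3, C7 and N9. N9 bears no hydrogen and has three ring bonds, to C3, C4 and C7. Neither structure carries a formal charge. Both C4-C7 and N9-C3 are lost in this one step, and no new bond joins atoms that were apart in the reactant. The remaining changes lie between atoms already bonded to each other: C4-C3 rises to a double bond, and C7-N9 rises to a double bond. The product, `C/[CH:7]=[N:9]/[C:4](C)=[C:3]=O`, is an open chain with a ketene unit at C4 and C3 and an imine unit at C7 and N9, where C3 bears the oxygen, C4 bears its methyl group and N9, and C7 bears its methyl group and hydrogen. The geometries come from B3LYP-D3(BJ)/def2-SVP; the barriers, electronic energies in the gas phase, count from the minimum at the reactant end of the path. 42.4 kcal/mol at M06-2X/def2-TZVP, 41.5 kcal/mol at ωB97M-V/def2-TZVP: this step's barrier moves by -0.9 kcal/mol between the two. Over 85 steps of the class, computed alike, that change has a median of +0.6 kcal/mol; its middle eight tenths run from -0.3 kcal/mol to +1.7 kcal/mol: this step lies under the lower end of that span. The barrier at M06-2X/def2-TZVP with the class's median added came within 1.1 kcal/mol of the barrier at ωB97M-V/def2-TZVP in eight of ten or more of these steps: allow for as much on a next step of the class. For this step the sum is 43.0 kcal/mol and the barrier at ωB97M-V/def2-TZVP 41.5 kcal/mol: 1.5 kcal/mol apart, outside the allowance; with nothing added the two barriers lie 0.9 kcal/mol apart; this step is itself among the 85 steps counted.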